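`C[Si](C)(C)[C:9]1=[CH:2][O:4][C:5]1(C)C`

The reactant is a four-membered ring of C9, C2, O4 and C5, and each of these atoms can be placed by what it carries. C9 bears the trimethylsilyl group and is joined by the ring double bond to C2. C2 carries one hydrogen and is bonded to the ring oxygen O4. C5, the other neighbour of O4, bears two methyl groups and is bonded to C9, completing the ring. The silicon group thus stands directly on a ring carbon, and the two methyl groups stand on the carbon attached to oxygen.

The step is drawn as `C[Si](C)(C)[C:9]1=[CH:2][O:4][C:5]1(C)C>>C[Si](C)(C)[C:9](=[C:5](C)C)[CH:2]=[O:4]`. The step drawn here, read from left to right, is a four-electron ring opening of a 2H-oxete. Comparing the two sides, O4-C5 breaks and the product has no ring. C2-C9 drops to a single bond, O4-C2 rises to a double bond, and C9-C5 rises to a double bond. The trimethylsilyl group stays on C9, the two methyl groups stay on C5, and C2 is now an aldehyde carbon.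

The saddle point between these structures and the minima on both sides were optimised at B3LYP-D3(BJ)/def2-SVP; each of the other levels below is a single point on those same structures. What barrier does the geometry's own level give for this step? How far does the number differ under another basis set or another functional? And what energy separates the two ends of the step at each level? Read every energy as electronic energy at B3LYP-D3(BJ)/def2-SVP in the gas phase unless the sentence names something else, and every barrier as measured from the reactant at its lowest located minimum.

The shifts come ahead of the barriers. With the basis set alone exchanged, going from B3LYP-D3(BJ)/def2-SVP to B3LYP-D3(BJ)/6-31G(d)//B3LYP-D3(BJ)/def2-SVP, in electronic energy in the gas phase, moves the barrier, counted from the reactant at its lowest located minimum, by 0.5 kcal/mol, which counts as about the same. The next level keeps that basis set under another functional, and going from B3LYP-D3(BJ)/def2-SVP to M06-2X/6-31G(d)//B3LYP-D3(BJ)/def2-SVP, in electronic energy in the gas phase, raises the barrier, counted from the reactant at its lowest located minimum, by 7.4 kcal/mol. For that functional in a further basis set, going from B3LYP-D3(BJ)/def2-SVP to M06-2X/def2-TZVP//B3LYP-D3(BJ)/def2-SVP, in electronic energy in the gas phase, raises the barrier, counted from the reactant at its lowest located minimum, by 5.9 kcal/mol. Finally, with the geometry's own basis set under a third functional, going from B3LYP-D3(BJ)/def2-SVP to PBE0-D3(BJ)/def2-SVP//B3LYP-D3(BJ)/def2-SVP, in electronic energy in the gas phase, raises the barrier, counted from the reactant at its lowest located minimum, by 3.8 kcal/mol.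

How high, then, is the saddle point at each level? One set of structures, the saddle point and the minima on both sides as optimised at B3LYP-D3(BJ)/def2-SVP, gives a barrier in electronic energy above the reactant at its lowest located minimum in the gas phase of 24.0 kcal/mol at B3LYP-D3(BJ)/def2-SVP, 23.5 kcal/mol at B3LYP-D3(BJ)/6-31G(d), 31.4 kcal/mol at M06-2X/6-31G(d), 29.9 kcal/mol at M06-2X/def2-TZVP and 27.8 kcal/mol at PBE0-D3(BJ)/def2-SVP.

Now the two ends of the step, level by level, in the same order. The geometry's own level assigns the step a reaction energy in electronic energy between the reactant and the product, each at its lowest located minimum at B3LYP-D3(BJ)/def2-SVP in the gas phase that comes to -17.3 kcal/mol. With the basis set exchanged, the step carries a reaction energy in electronic energy between the reactant and the product, each at its lowest located minimum at B3LYP-D3(BJ)/6-31G(d)//B3LYP-D3(BJ)/def2-SVP in the gas phase that comes to -17.1 kcal/mol. The next level assigns it a reaction energy in electronic energy between the reactant and the product, each at its lowest located minimum at M06-2X/6-31G(d)//B3LYP-D3(BJ)/def2-SVP in the gas phase that comes to -13.3 kcal/mol. Its partner in the further basis set brings a reaction energy in electronic energy between the reactant and the product, each at its lowest located minimum at M06-2X/def2-TZVP//B3LYP-D3(BJ)/def2-SVP in the gas phase that comes to -13.2 kcal/mol. The series ends with a reaction energy in electronic energy between the reactant and the product, each at its lowest located minimum at PBE0-D3(BJ)/def2-SVP//B3LYP-D3(BJ)/def2-SVP in the gas phase that comes to -12.9 kcal/mol.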